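At the reactant end of the path, before any bond has started to change, the molecule is still an open chain, and the step as drawn is `[OH+]=C([CH:8]=[CH2:7])/[CH:4]=[CH:6]/[c:3]1ccc(Cl)cc1>>OC1=[CH:4][C@H:6]([c:3]2ccc(Cl)cc2)[CH2:7][CH+:8]1`. As drawn, from left to right, this step is a Nazarov cyclisation.

The reactant is a protonated ketone, a cation with its formal positive charge on oxygen. Its central carbon is double-bonded to that oxygen, which carries one hydrogen, and it holds two arms. One arm is a plain vinyl group: C8 is the inner carbon, with one hydrogen, and C7 is the methylene end, with two hydrogens and no other substituent. The other arm begins at C4, which has one hydrogen and is double-bonded to C6, and that double bond is drawn trans. C6 has one hydrogen and an aromatic ring, attached through C3. The ring is a para-chlorophenyl group, with the chlorine on the ring carbon opposite C3.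

The two ends of this chain are C7 and C6, and the step joins them. C7-C6 is the new bond, and no bond breaks. C7-C8 drops to a single bond. C4-C6 drops to a single bond as well.

The product is a cation with a five-membered carbon ring. Going round it from the carbon that bears oxygen, the atoms are C4, C6, C7 and C8, and C8 is bonded back to the oxygen-bearing carbon. That carbon now carries a hydroxyl group through a single bond to oxygen, and it is double-bonded to C4, which keeps its one hydrogen. The formal positive charge is drawn on C8, which also keeps its one hydrogen and stands right next to the hydroxyl-bearing carbon. C7 is now a methylene group inside the ring, between C8 and C6. C6 has become a stereocentre, drawn with one definite configuration, and it holds its hydrogen and the para-chlorophenyl group. So the aryl group sits directly on one end of the new bond, while the other end carries only hydrogens.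

Counted from the minimum at the reactant end of the path, the energies are electronic, at B3LYP-D3(BJ)/def2-SVP in the gas phase; how far a bond has come is measured by the share made of its change in Wiberg bond order from end to end of the path. The step has a barrier of 24.8 kcal/mol and a reaction energy of +15.0 kcal/mol. The saddle point has C7-C6 at 1.96 Å (bond order 0.52). 52%: so far the forming bond has come at the saddle point; over 34 steps of the class, computed alike, the median is 45%, and the middle eight tenths run from 36% to 51%: this step lies at the upper edge of that span. Of these steps the half with a reaction energy of -2.8 kcal/mol or under has its saddle points at a median of 38%, the other half at 48%: in this class the bonds have come less far at the saddle points of the steps with the lower reaction energies; this step is of the half with the higher reaction energies. Beside two other classes computed alike, from the most downhill on, each with its median reaction energy and the median of how far the bonds have come at its saddle points: 149 steps of the kind a 1,3-dipolar cycloaddition of a nitrile imine to an alkyne: -107.9 kcal/mol, 15%; 299 steps of the kind a 1,3-dipolar cycloaddition of a sulfine (a thiocarbonyl oxide) to an alkene: -30.6 kcal/mol, 37%; this step's own class, 34 steps: -2.8 kcal/mol, 45%. At the more reliable ωB97M-V/def2-TZVP the median reaction energy for the 1,3-dipolar cycloaddition of a sulfine to an alkene would be about -27 kcal/mol in place of -30.6 kcal/mol.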